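`C[C:8](=[CH2:9])[C:3](F)=[CH2:5].FC(F)[CH:4]=[O:2]`

Student: What happens to the transition state when the group on C4 is a 3-fluorophenyl ring in place of a difluoromethyl group?

Tutor: Let us begin with the drawing and take the difluoromethyl member as it stands: `C[C:8](=[CH2:9])[C:3](F)=[CH2:5].FC(F)[CH:4]=[O:2]>>C[C:8]1=[C:3](F)[CH2:5][O:2][C@@H:4](C(F)F)[CH2:9]1`. The diene is `C[C:8](=[CH2:9])[C:3](F)=[CH2:5]`, and its two end carbons are C5 and C9. C3, next to C5, carries the fluorine, and C8, next to C9, carries the methyl group. The aldehyde is `FC(F)[CH:4]=[O:2]`, with its carbonyl made of C4 and O2 and the difluoromethyl group standing on C4. Two bonds form, C9-C4 and C5-O2, and they close the six-membered ring of `C[C:8]1=[C:3](F)[CH2:5][O:2][C@@H:4](C(F)F)[CH2:9]1`. In the other member the diene stays the same and the aldehyde is `[O:2]=[CH:4]c1cccc(F)c1`. The one change sits directly on C4, an atom that gains a bond.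

Here is a blind forecast from the structures alone, made before any number. The forecaster reasoned that the barrier should depend on how electrophilic the aldehyde is. It expected the difluoromethyl group on C4 to pull density from the carbonyl and to lower its empty orbital. It thought the 3-fluorophenyl group a weaker acceptor, and it expected some conjugation between ring and carbonyl to be given up as C4 pyramidalized. The forecaster concluded that the difluoromethyl aldehyde would have the lower barrier, by a clear gap.

For the energies, energies are given in electronic energy at ωB97M-V/def2-TZVP//B3LYP-D3(BJ)/def2-SVP in the gas phase and a barrier is counted from the separated molecules, unless something else is named. The members are compared by their exo transition states, and the endo ones are left out. The blind forecast that the difluoromethyl member would have the lower barrier holds: the barrier in electronic energy above the separated molecules at ωB97M-V/def2-TZVP//B3LYP-D3(BJ)/def2-SVP in the gas phase for the 3-fluorophenyl member, 28.8 kcal/mol, is higher than that for the difluoromethyl member, 21.2 kcal/mol. On the size of the gap, the blind forecast of 4.0 kcal/mol for the gap by which the difluoromethyl member would lie below the other, both barriers taken in electronic energy above the separated molecules at ωB97M-V/def2-TZVP//B3LYP-D3(BJ)/def2-SVP in the gas phase, came out 3.6 kcal/mol too small. From one member to the other, the barrier in electronic energy above the separated molecules at ωB97M-V/def2-TZVP//B3LYP-D3(BJ)/def2-SVP in the gas phase of the 3-fluorophenyl member lies 7.6 kcal/mol above that of the difluoromethyl member.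

Now look at each transition state. For this part, the charges are IAO charges and the bond orders are of Wiberg's kind, in the IAO basis, at B3LYP-D3(BJ)/def2-SVP. The transition state is central in both members. Begin at the carbon that carries the varied group: C9-C4 at the transition state of the difluoromethyl member, 2.00 Å, is shorter than that bond at the transition state of the 3-fluorophenyl member, 2.08 Å. Then go across the ring to the oxygen end: C5-O2 at the transition state of the difluoromethyl member, 2.12 Å, is longer than that bond at the transition state of the 3-fluorophenyl member, 1.96 Å. Within one member, C9-C4 is further along than C5-O2 at the transition state of the difluoromethyl member.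

The charges on the two carbon ends come next. The carbonyl carbon carries a charge of 0.12 e on C4 at the transition state of the difluoromethyl member, set beside a charge of 0.14 e on C4 at the transition state of the 3-fluorophenyl member. The methylene end that meets O2 shows a charge of -0.18 e on C5 at the transition state of the difluoromethyl member, set beside a charge of -0.16 e on C5 at the transition state of the 3-fluorophenyl member. The two members are about the same in the charge on C9 and the charge on O2, all at the transition state.

Then comes the end of the path: the reaction energy in electronic energy between the separate, relaxed molecules of the two sides at ωB97M-V/def2-TZVP//B3LYP-D3(BJ)/def2-SVP in the gas phase for the 3-fluorophenyl member, -24.0 kcal/mol, is higher than that for the difluoromethyl member, -32.9 kcal/mol. Beside these energies stands a second pair of barriers: the barrier in electronic energy above the separated molecules at B3LYP-D3(BJ)/def2-SVP in the gas phase for the difluoromethyl member, 14.1 kcal/mol, is lower than that for the 3-fluorophenyl member, 23.3 kcal/mol.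

How does the C5-O2 distance at the transition state go with the barrier in this pair?

In this pair the lower barrier in electronic energy above the separated molecules at ωB97M-V/def2-TZVP//B3LYP-D3(BJ)/def2-SVP in the gas phase goes with the longer C5-O2 distance at the transition state.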